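`C/[CH:7]=[C:9](C)\[C:8](O)=[CH:5]/O`

Take the ring of four reacting atoms at the saddle point of this step, C5, C8, C9 and C7, and find them in the reaction as drawn: `C/[CH:7]=[C:9](C)\[C:8](O)=[CH:5]/O>>C[C@H:7]1[C:9](C)=[C:8](O)[C@@H:5]1O`. Sorted by what happens to the bonds, this step stands with steps that start from one molecule, from a public data set, recomputed at one level, in which likewise a carbon-carbon bond forms, a carbon-carbon single bond becomes a double bond and two carbon-carbon double bonds become single bonds. For the class it counts which bonds change and which of them share an atom, nothing else in the molecule; no member has more than 10 non-hydrogen atoms.

What are you looking at on the left? One open-chain diene, with four carbons in a row: C7, C9, C8, C5. C7 is double-bonded to C9 and carries a methyl group and a hydrogen. C9 carries a second methyl group and is joined by a single bond to C8. C8 bears a hydroxyl group and is double-bonded to C5, and C5 carries a hydroxyl group and a hydrogen.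

Which bonds change? C5-C7 forms, between the two ends of the chain. C9-C7 drops to a single bond. C8-C5 drops to a single bond. C8-C9 rises to a double bond. Does any atom enter or leave? None does: the two structures are isomers. What is new on the right? A cyclobutene, closed by C5-C7, in which C7 and C5 are now stereocentres, C7 bearing a methyl group and a hydrogen, C5 a hydroxyl group and a hydrogen.

In this class one molecule passes through the saddle point; level, geometries and harmonic frequencies: B3LYP-D3(BJ)/def2-SVP, gas phase; both barriers count from the minimum at the reactant end of the path. A barrier with zero-point energy is the electronic barrier plus the change in the energy that vibrations retain at absolute zero. -1.3 kcal/mol: that is the correction of this step, whose barrier is 49.5 kcal/mol in electronic energy and 48.2 kcal/mol with zero-point energy. 344 steps counted for the class: a median correction of -1.3 kcal/mol, four in five between -1.8 kcal/mol and -0.8 kcal/mol; this step's correction lies inside that range. Taking 1.3 kcal/mol off the electronic barrier of each of these steps gave the one with zero-point energy to within 0.5 kcal/mol in at least four cases in five: the margin to keep. Applied here the rule yields 48.2 kcal/mol, the calculation 48.2 kcal/mol; that leaves 0.0 kcal/mol, which is inside the margin.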